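`C[C:3](=[CH2:2])[N-:9][N+:5]#[C:7]c1cccc(F)c1>>C[C:3]1=[N:9][N:5]=[C:7](c2cccc(F)c2)[CH2:2]1`

`C[C:3](=[CH2:2])[N-:9][N+:5]#[C:7]c1ccccc1F>>C[C:3]1=[N:9][N:5]=[C:7](c2ccccc2F)[CH2:2]1`

As drawn, from left to right, either reaction is a 1,5-electrocyclisation of an N-vinyl nitrile imine.

Same in both: the five-atom chain C2, C3, N9, N5, C7. C2 is a terminal methylene, double-bonded to C3. C3 carries a methyl group and is joined to N9. N9 has the formal negative charge and is joined to N5. N5 has the formal positive charge and is triple-bonded to C7, and C7 carries the aryl ring. Now the bond changes, common to both members. C7-C2 forms, tying the two ends of the chain to each other. C3-C2 drops to a single bond. N9-C3 rises to a double bond. C7-N5 drops to a double bond. As drawn, no bond breaks. The one group that changes is the fluorophenyl ring on C7, an atom that gains a bond. The fluorine itself is further off, and its ring position is the whole difference: in the 3-fluorophenyl member, one ring carbon lies between the fluorine-bearing carbon and the carbon bonded to C7; in the 2-fluorophenyl member, those two carbons are neighbours. Products: neutral molecules, each with a five-membered ring holding two adjacent nitrogens and a methylene, with the methyl group and the fluorophenyl ring as substituents on ring carbons.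

Both kinds of energy rest on the geometries computed at B3LYP-D3(BJ)/def2-SVP, and the harmonic frequencies are computed there too; both members' barriers are counted from the reactant at its lowest located minimum; which barrier is the lower is said only for gaps over 1.0 kcal/mol; the barriers are given at B3LYP-D3(BJ)/def2-SVP, in the gas phase, all of them; the free energies are for 298.15 K, each molecule taken as an ideal gas at 1 atm. For the 3-fluorophenyl member the barrier in electronic energy is 17.2 kcal/mol, for the 2-fluorophenyl member it is 18.5 kcal/mol: the 3-fluorophenyl member has the lower barrier, by 1.3 kcal/mol. The barriers in free energy are 17.9 kcal/mol for the 3-fluorophenyl member and 18.5 kcal/mol for the 2-fluorophenyl member; the gap, 0.6 kcal/mol, is too close to call. From electronic energy to free energy the 3-fluorophenyl member's barrier moves by +0.7 kcal/mol and the 2-fluorophenyl member's by 0.0 kcal/mol; the gap, the 2-fluorophenyl member's barrier less the 3-fluorophenyl member's, goes from +1.3 kcal/mol to +0.6 kcal/mol: a move of 0.7 kcal/mol. Taking the counted pairs of the class together, 86 pairs of 59 reactions, the sizes of the moves have these medians: 0.7 kcal/mol for a barrier, 0.4 kcal/mol for a gap; for eight of ten gaps the move is 0.6 kcal/mol or less; where the gap is called in electronic energy, in 41 pairs, the order holds in free energy in 30, turns in none and is too close to call in 11; this pair is one of those counted. When a further pair of the class is taken up, the gap in electronic energy stands for the gap in free energy, give or take 0.6 kcal/mol in eight cases of ten; against a gap's 0.4 kcal/mol, a barrier's own median move is 0.7 kcal/mol: more, but not twice as much; these numbers leave aside how near the harmonic treatment comes to the truth. Worked on this pair: a move of 0.7 kcal/mol, beyond the allowance of 0.6 kcal/mol; the pair's order, called in electronic energy, comes too close to call in free energy.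

How often such an estimate holds was counted on some computed cases of the class; for further cases it may hold less often.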